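Trust nothing that is not drawn, so read the structures. In `[CH:6]#[N+:2][CH2-:7]` the central nitrogen N2 carries the formal positive charge. On one side of it stands C6, which holds one hydrogen and is joined to N2 by a triple bond. On the other side stands C7, a methylene end with the formal negative charge. In `C[C:1](C)=[N:5]c1ccco1` C1 carries two methyl groups and is joined by a double bond to N5. N5 in turn carries a furan ring, attached through the ring carbon next to the ring oxygen.

The whole change as drawn is `[CH:6]#[N+:2][CH2-:7].C[C:1](C)=[N:5]c1ccco1>>C[C:1]1(C)[CH:6]=[N:2][CH2:7][N:5]1c1ccco1`. The step drawn here, read from left to right, is a 1,3-dipolar cycloaddition of a nitrile ylide to an imine. Compare the two sides atom by atom. C6-C1 forms and C7-N5 forms, and these are the two new bonds. C1-N5 drops to a single bond, and C6-N2 drops to a double bond. On the product side C1 still carries both methyl groups and N5 still carries the furan ring. The drawn product holds a five-membered ring with two nitrogens in it.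

A drawing gives no distances and no heights, and for those the calculation has to answer. Energies are given in electronic energy at B3LYP-D3(BJ)/def2-SVP in the gas phase and a barrier is counted from the complex of the two partners, unless something else is named. Bond orders are Wiberg bond orders in the IAO basis.

What separates C6 from C1, and C7 from N5, on the climb? At 25% of the stretch of the path in which the bonds change, the electronic energy at B3LYP-D3(BJ)/def2-SVP in the gas phase is 11.0 kcal/mol above the complex of the two partners, with C6-C1 at 2.24 Å (bond order 0.26), C7-N5 at 2.66 Å (0.11).

Where does the transition state lie? The transition state is reached at 32% of the stretch of the path in which the bonds change.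

How high is it? The calculation finds a barrier that comes to 11.7 kcal/mol above the complex of the two partners, in electronic energy at B3LYP-D3(BJ)/def2-SVP in the gas phase. Beside it stands a barrier that comes to 11.8 kcal/mol above the complex of the two partners, in electronic energy at ωB97M-V/def2-TZVP//B3LYP-D3(BJ)/def2-SVP in the gas phase.

At that transition state, which of C6-C1 and C7-N5 has come further? At the transition state, C7-N5 is less advanced than C6-C1.

And how far have the bond changes come there? Judged by how far the bond changes have come at the transition state, 28% on average (under 40% early, over 60% late), the transition state is early; the per cent of the stretch says where it lies on the way, which is another measure.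

Over the whole stretch, do C6-C1 and C7-N5 change together or one after the other? Along the path C7-N5 lags behind C6-C1.

Where does each of the two reach the middle of its change? C6-C1 reaches half of its change at 39% of the stretch of the path in which the bonds change, and C7-N5 reaches half of its change at 61% of that stretch. The path runs in one stage.

What do C6-C1 and C7-N5 measure at the last point of that stretch? At 100% of the stretch of the path in which the bonds change, the electronic energy at B3LYP-D3(BJ)/def2-SVP in the gas phase is 38.3 kcal/mol below the complex of the two partners, with C6-C1 at 1.53 Å (bond order 0.96), C7-N5 at 1.66 Å (0.87).

From the point at 100% of that stretch the energy has 13.0 kcal/mol yet to fall to the minimum at the product end of the path. The computed step has a reaction energy of -51.3 kcal/mol between the minima at the two ends of the path, in electronic energy at B3LYP-D3(BJ)/def2-SVP in the gas phase. This step's reaction energy is better taken from ωB97M-V/def2-TZVP, which on the same geometries gives -59.4 kcal/mol.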